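A: The bonds to watch in `c1cc([SiH2:9][CH2:3][C:7]#[N:6])co1>>c1cc([SiH2:9][N:6]=[C:7]=[CH2:3])co1` are Si9-N6, which forms, and Si9-C3, which breaks.

B: What else changes in the drawing?

A: Silicon starts on C3, the methylene carbon, and carries two hydrogens and a five-membered ring with one oxygen. C3 is joined to C7, the carbon of the cyano group. In the product silicon stands on N6, and C7 holds a double bond to each of its two neighbours. C3-C7 rises to a double bond. C7-N6 is triple as drawn on the left and double as drawn on the right. The ring stays as it is.

B: And the class?

A: As drawn, from left to right, this step is a 1,3 shift of silicon from carbon to nitrogen in alpha-silyl nitriles.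

B: Where do the structures come from?

A: The saddle point and the minima on both sides were optimised at B3LYP-D3(BJ)/def2-SVP. Every other level here is a single point on those geometries.

B: Then two questions are open. How high is the barrier, and how far does that number differ from level to level?

A: First the convention: the level is B3LYP-D3(BJ)/def2-SVP in the gas phase, the energies are given in electronic energy and a barrier is counted from the reactant at its lowest located minimum, unless something else is named. I will give the shifts, then the barriers.

B: Keep the basis set and take B3LYP/def2-SVP. What happens?

A: Going from B3LYP-D3(BJ)/def2-SVP to B3LYP/def2-SVP//B3LYP-D3(BJ)/def2-SVP, in electronic energy in the gas phase, moves the barrier, counted from the reactant at its lowest located minimum, by 0.5 kcal/mol: the two values count as about the same.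

B: Now PBE0-D3(BJ)/def2-SVP, on the same basis set.

A: Going from B3LYP-D3(BJ)/def2-SVP to PBE0-D3(BJ)/def2-SVP//B3LYP-D3(BJ)/def2-SVP, in electronic energy in the gas phase, lowers the barrier, counted from the reactant at its lowest located minimum, by 1.4 kcal/mol.

B: With a new basis set as well, M06-2X/6-311+G(d,p)?

A: Going from B3LYP-D3(BJ)/def2-SVP to M06-2X/6-311+G(d,p)//B3LYP-D3(BJ)/def2-SVP, in electronic energy in the gas phase, lowers the barrier, counted from the reactant at its lowest located minimum, by 1.3 kcal/mol.

B: And ωB97M-V/def2-TZVP?

A: Going from B3LYP-D3(BJ)/def2-SVP to ωB97M-V/def2-TZVP//B3LYP-D3(BJ)/def2-SVP, in electronic energy in the gas phase, lowers the barrier, counted from the reactant at its lowest located minimum, by 3.0 kcal/mol.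

B: Now the barriers themselves, in that sequence, starting from the level of the geometry.

A: The calculation starts from a 55.8 kcal/mol barrier in electronic energy above the reactant at its lowest located minimum at B3LYP-D3(BJ)/def2-SVP in the gas phase. Next comes a 56.3 kcal/mol barrier in electronic energy above the reactant at its lowest located minimum at B3LYP/def2-SVP//B3LYP-D3(BJ)/def2-SVP in the gas phase. Then stands a 54.4 kcal/mol barrier in electronic energy above the reactant at its lowest located minimum at PBE0-D3(BJ)/def2-SVP//B3LYP-D3(BJ)/def2-SVP in the gas phase. The fourth entry is a 54.5 kcal/mol barrier in electronic energy above the reactant at its lowest located minimum at M06-2X/6-311+G(d,p)//B3LYP-D3(BJ)/def2-SVP in the gas phase. The fifth is a 52.8 kcal/mol barrier in electronic energy above the reactant at its lowest located minimum at ωB97M-V/def2-TZVP//B3LYP-D3(BJ)/def2-SVP in the gas phase.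

B: What separates the two ends of the step, the reactant and the product?

A: The step comes with a 9.2 kcal/mol reaction energy in electronic energy between the reactant and the product, each at its lowest located minimum at B3LYP-D3(BJ)/def2-SVP in the gas phase. Next comes an 8.4 kcal/mol reaction energy in electronic energy between the reactant and the product, each at its lowest located minimum at B3LYP/def2-SVP//B3LYP-D3(BJ)/def2-SVP in the gas phase. Then stands a 10.1 kcal/mol reaction energy in electronic energy between the reactant and the product, each at its lowest located minimum at PBE0-D3(BJ)/def2-SVP//B3LYP-D3(BJ)/def2-SVP in the gas phase. The fourth entry is a 12.0 kcal/mol reaction energy in electronic energy between the reactant and the product, each at its lowest located minimum at M06-2X/6-311+G(d,p)//B3LYP-D3(BJ)/def2-SVP in the gas phase. The fifth is a 10.7 kcal/mol reaction energy in electronic energy between the reactant and the product, each at its lowest located minimum at ωB97M-V/def2-TZVP//B3LYP-D3(BJ)/def2-SVP in the gas phase.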